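Problem as set: take `C[C:9](C)(C)[CH2:3][NH:4][O:1][CH:5]=O>>C[C:9](C)(C)[CH:5]=O.[O-:1][NH+:4]=[CH2:3]`, in which the reactant `C[C:9](C)(C)[CH2:3][NH:4][O:1][CH:5]=O` gives the two products `C[C:9](C)(C)[CH:5]=O` and `[CH2:3]=[NH+:4][O-:1]`. How high is the barrier above the reactant, and how long are C9-C5, C9-C3 and C5-O1 at the transition state? Bond orders (Wiberg, IAO basis) and IAO charges are ours, at B3LYP-D3(BJ)/def2-SVP on the geometries of the RGD1 data set. The saddle point and the energies are that set's own: electronic energies at B3LYP-D3/TZVP in the gas phase, each side as the set optimised it, each molecule on its own. The set assigned the saddle point to this reaction with a trained classifier, and it reports no path followed from it at a DFT level.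

Solution. Read the structures before anything else. In the reactant C9 carries three methyl groups and C3, then the chain runs C3, N4, O1, C5, and C5 is the formyl carbon. In the products C9 sits on C5, and C3, N4 and O1 make up the small fragment. So C9-C5 forms, C9-C3 breaks and C5-O1 breaks. The reacting atoms C9, C3, N4, O1 and C5 form a ring of five atoms at the transition state.

What would one say with no computer? The forecaster reasoned that two strong sigma bonds are given up while only one carbon-carbon bond and some pi bonding come back. It thought that C9 should have to take up C5 with no lone pair or pi system to help. The forecaster concluded that a sigma carbon-carbon shift through a small ring should cost a very high barrier. It expected both breaking bonds to be considerably stretched. The tert-butyl fragment was thought to be almost detached from C3, and the acyl carbon was expected to keep some contact with O1.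

Now the energies. The calculation gives a barrier above the reactant that comes to 91.0 kcal/mol. On that height: the blind forecast of 88.0 kcal/mol for the barrier came out 3.0 kcal/mol too low. The two sides differ by a reaction energy of 29.3 kcal/mol. For the way back that leaves a 61.6 kcal/mol reverse barrier above the separate products.

Next the geometry. The optimised saddle point has C9-C5 at 2.36 Å and C9-C3 at 2.61 Å and C5-O1 at 1.49 Å at the transition state. The forecast of 2.30 Å for C9-C3 came out 0.31 Å too short. For the carbon-oxygen distance, the forecast of 1.95 Å for C5-O1 came out 0.46 Å too long. How far has each breaking bond come? C9-C3 has made 68% of its change in bond order, and C5-O1 has made 30% of its change in bond order.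

In short: a barrier of 91.0 kcal/mol above the reactant at B3LYP-D3/TZVP; C9-C5 at 2.36 Å and C9-C3 at 2.61 Å and C5-O1 at 1.49 Å at the transition state.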